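`[Ni:2](<-[C:6]1N(CCN1c1c(C)cc(cc1C)C)c1c(cc(C)cc1C)C)([CH2:1][CH2:4]c1c(c(NCc2ccc(cc2)C)ncn1)/C=N/O)[Cl:3]`

The organic partner is an ethyl chain, C1-C4, held on Ni2 through C1 and carrying a pyrimidine ring at C4. The ring carbon next to that attachment bears an oxime group, with its hydroxyl on nitrogen, and the ring carbon after it bears an amino group. That amino nitrogen carries one hydrogen and a para-methylbenzyl group. The step is drawn here: `[Ni:2](<-[C:6]1N(CCN1c1c(C)cc(cc1C)C)c1c(cc(C)cc1C)C)([CH2:1][CH2:4]c1c(c(NCc2ccc(cc2)C)ncn1)/C=N/O)[Cl:3]>>[NiH:2]<-1(<-[CH2:1]=[CH:4]1c1c(c(ncn1)NCc1ccc(C)cc1)/C=N/O)(<-[C:6]1N(CCN1c1c(cc(C)cc1C)C)c1c(C)cc(cc1C)C)[Cl:3]`. Behind both geometries and energies stands OrbMol v2, a neural network potential. In the drawing of the start, Ni2 holds C1, C6 and Cl3, and C6 stands between the nitrogen atoms of a saturated ring. The ligands on Ni2 at the start include a dimesityl imidazolidinylidene carbene and chloride. The pyrimidine, the oxime and the amino group stay unchanged from start to end, and the chain is the reacting part. What happens here is the loss of a beta hydrogen from a nickel alkyl to the metal. By the drawing, Ni2-H4 forms, and C4-H4 breaks; C4 joins Ni2 as part of the bound alkene.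

The drawing leaves several matters open. Does the metal hold anything beyond C1 at the start? At the start H4 and C4 are held by Ni2 in an agostic contact that is not drawn. Before the step Ni2-C4 comes to 2.11 Å. How do the groups on the metal sit relative to one another? On Ni2, C1 lies opposite C6 at the start and the former H4 opposite Cl3 at the end; rearranged forms were not examined.

How far does H4 travel onto the metal along the path? Before the step Ni2-H4 is 1.59 Å, at the saddle point 1.45 Å, after the step 1.45 Å. C4-H4 is 1.24 Å before the step, and no length is given for C4-H4 at the saddle, where the method is less certain. What happens within the chain and at its link to the metal? C1-C4 comes to 1.39 Å in the transition structure, against 1.47 Å before the step and 1.36 Å after the step. Ni2-C1 moves from 1.89 Å before the step to 2.00 Å at the transition state. How do the carbene and the chloride respond while the chain reorganises? Ni2-C6 goes from 1.95 Å before the step to 1.90 Å at the saddle and to 1.86 Å after the step. Ni2-Cl3 is 2.18 Å before the step, 2.22 Å at the saddle and 2.25 Å after the step. The angle C1-Ni2-Cl3 goes from 96° before the step to 91° at the saddle and to 84° after the step.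

OrbMol v2 approximates ωB97M-V/def2-TZVPD, and a small network trained at that level on like steps corrected its electronic energies. Which spin state applies to the path? All three points were computed with paired spins, as a singlet. Barriers count from the first minimum, as gas-phase electronic energy. The passage from the start requires a climb of 1.5 kcal/mol to the saddle point. The path began from one starting conformer. The end lies at -0.7 kcal/mol against the start, which counts as level. One barrier of the step, forward or back, is near the method's error. How much of the climb remains once the vibrations of the moving atom are counted? Electronic energies include no zero-point energy, while a hydrogen moves in this step, and counting zero-point energy, less than one kcal/mol is left of the forward barrier.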